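The forecaster thought first of the two ends of the drawing, a ketone on the left and an enol on the right. The step as drawn is `COC[C:6](=[O:9])[C:2](C)=[C:7](C)[CH3:4]>>COC/[C:6]([OH:9])=[C:2](\C)[C:7](C)=[CH2:4]`. The step drawn here, read from left to right, is a [1,5] sigmatropic shift of hydrogen from a methyl group, cis to the carbonyl group, to the oxygen of an enone or enal, giving a dienol.

Take the drawing atom by atom. The carbonyl carbon C6 carries the oxygen O9 and a methoxymethyl group. Next to it stands C2, which bears one methyl group and is double-bonded to C7. C7 bears two methyl groups, and one of them is C4, the carbon that holds H4. In the drawing H4 leaves C4 and ends on O9, so H4-C4 breaks and H4-O9 forms. The rest of the chain answers to that: C2-C7 drops to a single bond, C4-C7 rises to a double bond, C2-C6 rises to a double bond, and C6-O9 drops to a single bond. C4 ends up as a methylene end of the diene.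

The forecaster reasoned that the carbon-hydrogen bond on a plain methyl group should be strong, but was mistaken to apply this to C4, whose allylic position weakens that bond. On that mistaken premise, the forecaster judged that breaking it should push the barrier upward. The forecaster argued that the step should run uphill, since an enol should sit above a ketone in energy. It reasoned that the gain in conjugation should not make up the difference. The forecaster concluded that the transition state should be late, lying on the product side. It expected a strongly stretched carbon-hydrogen bond and an already short oxygen-hydrogen bond at that point.

Now the climb itself. Unless something else is named, barriers are counted from the minimum at the reactant end of the path and given in free energy (low modes after Grimme, 1 M), in the gas phase, at ωB97M-V/def2-TZVP//B3LYP-D3(BJ)/def2-SVP. For this hydrogen shift the calculation gives a barrier of 28.1 kcal/mol in free energy (low modes after Grimme, 1 M) above the minimum at the reactant end of the path at ωB97M-V/def2-TZVP//B3LYP-D3(BJ)/def2-SVP in the gas phase. The blind forecast of 37.0 kcal/mol for the barrier in free energy (low modes after Grimme, 1 M) above the minimum at the reactant end of the path at ωB97M-V/def2-TZVP//B3LYP-D3(BJ)/def2-SVP in the gas phase came out 8.9 kcal/mol too high. For the whole step the computed result is a reaction energy that comes to 10.8 kcal/mol in free energy (low modes after Grimme, 1 M) between the minima at the two ends of the path at ωB97M-V/def2-TZVP//B3LYP-D3(BJ)/def2-SVP in the gas phase.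

Next comes the geometry of the moving hydrogen, starting on the carbon side. The methyl group begins with H4-C4 at 1.10 Å at the reactant end of the path, and the optimised saddle point has H4-C4 at 1.38 Å at the transition state. The forecast of 1.38 Å for H4-C4 came out exactly right, which counts as a hit. On the oxygen side the path finishes with H4-O9 at 0.97 Å at the product end of the path, and the saddle point has H4-O9 at 1.24 Å at the transition state. The forecast of 1.28 Å for H4-O9 came out 0.04 Å too long, which counts as a hit.

Lengths give one view of the saddle point, and the electrons give another. In what follows, bond orders are Wiberg bond orders in the IAO basis and charges are IAO charges, at B3LYP-D3(BJ)/def2-SVP. The two bonds to the moving hydrogen show an H4-C4 bond order of 0.43 at the transition state and an H4-O9 bond order of 0.42. Along the chain, the next pair shows a C4-C7 bond order of 1.37 and a C2-C6 bond order of 1.37. The remaining pair shows a C7-C2 bond order of 1.35 and a C6-O9 bond order of 1.39.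

The charges can be read atom by atom. H4 starts with 0.15 e on H4 at the reactant end of the path and has 0.27 e on H4 at the transition state. The methyl carbon starts with -0.39 e on C4 at the reactant end of the path and has -0.46 e on C4 at the transition state. The carbonyl oxygen starts with -0.42 e on O9 at the reactant end of the path and has -0.44 e on O9 at the transition state.

How far has each bond come? H4-C4 has covered 56% of the way to its product bond order, and H4-O9 has covered 52% of the way to its product bond order. H4-C4 and H4-O9 are about equally far along at the transition state. On average the two forming and breaking bonds stand at 54% of their change in bond order at the transition state, and the step shows a synchronicity of 0.96 at the transition state. The path has a single stage. As for the position of the saddle point, the blind forecast that the transition state would be late does not hold: the saddle point is central.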